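What the forecaster could see was the drawing of the step and the bonds that change. What it could not see was any number of the calculation. The drawing is this: `O=[S@:5](c1ccc(Cl)cc1)[O:3][CH2:6][C:2]#[CH:9]>>O=[S@@:5](c1ccc(Cl)cc1)([CH:9]=[C:2]=[CH2:6])=[O:3]`. The step drawn here, read from left to right, is a [2,3] rearrangement of a propargyl sulfinate to an allenyl sulfone.

Which atoms are involved? On the left, S5 carries the para-chlorophenyl ring, a doubly bonded oxygen and O3. O3 is joined to the methylene carbon C6, C6 to C2, and C2 by a triple bond to the terminal carbon C9. On the right, S5 is bonded to C9 and to two doubly bonded oxygens, and C9, C2 and C6 form the allene chain. So C9-S5 forms, C6-O3 breaks, C2-C6 and O3-S5 rise to double bonds, and C9-C2 drops to a double bond.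

How should such a step run? The forecaster pictured a lone pair on S5 attacking C9 with O3 keeping its electrons. The forecaster reasoned that S5, O3, C6, C2 and C9 would shift in one cyclic array with no charge separation needed. The forecaster judged that such an array should ease the barrier.

Where should the transition state lie? The forecaster argued that the step should release energy because a sulfur-oxygen double bond and a carbon-sulfur bond would replace a weaker carbon-oxygen single bond. The forecaster expected a transition state midway along the path from that driving force.

What should the two changing bonds look like there? The forecaster expected C6-O3 to be well stretched at the transition state. It reasoned that a large atom like sulfur should have long bonds even when fully formed, and it expected C9-S5 to stay long at that point.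

Now the energy of the step. Unless something else is named, an energy here is an enthalpy at B3LYP-D3(BJ)/def2-TZVP on geometries from B3LYP-D3(BJ)/def2-SVP in the gas phase, and a barrier is counted from the reactant at its lowest located minimum. For the climb the calculation gives a barrier of 25.6 kcal/mol in enthalpy above the reactant at its lowest located minimum at B3LYP-D3(BJ)/def2-TZVP//B3LYP-D3(BJ)/def2-SVP in the gas phase. The blind forecast of 27.0 kcal/mol for the barrier in enthalpy above the reactant at its lowest located minimum at B3LYP-D3(BJ)/def2-TZVP//B3LYP-D3(BJ)/def2-SVP in the gas phase lies 1.4 kcal/mol over the calculated value and counts as a hit. Between the two sides of the step stands a reaction energy of -16.5 kcal/mol in enthalpy between the separate, relaxed molecules of the two sides at B3LYP-D3(BJ)/def2-TZVP//B3LYP-D3(BJ)/def2-SVP in the gas phase.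

What are the distances? The new bond ends up as C9-S5 measuring 1.80 Å at the product end of the path. The calculation locates C9-S5 measuring 1.96 Å at the transition state. The forecast of 2.50 Å for C9-S5 is 0.54 Å longer than the calculated value. The bond to oxygen enters the step as C6-O3 measuring 1.43 Å at the reactant end of the path. The optimised structure then shows C6-O3 measuring 1.55 Å at the transition state. The forecast of 2.05 Å for C6-O3 is 0.50 Å longer than the calculated value.

Now the electrons. The bond orders are of Wiberg's kind, in the IAO basis and the charges are IAO charges, at B3LYP-D3(BJ)/def2-SVP. What do the atoms carry along the way? Sulfur pairs S5 with a charge of 1.24 e at the reactant end of the path with S5 with a charge of 1.64 e at the transition state. The terminal carbon has C9 with a charge of -0.21 e at the reactant end of the path and C9 with a charge of -0.36 e at the transition state. The bridging oxygen has O3 with a charge of -0.56 e at the reactant end of the path and O3 with a charge of -0.61 e at the transition state. The methylene carbon has C6 with a charge of -0.06 e at the reactant end of the path and C6 with a charge of -0.07 e at the transition state.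

How far has each bond come? The two drawn changes appear as C9-S5 with a bond order of 0.59 and C6-O3 with a bond order of 0.76. Around the ring there also stand C2-C6 with a bond order of 1.17, O3-S5 with a bond order of 0.83 and C9-C2 with a bond order of 2.11. C9-S5 has covered 80% of the way to its product bond order, and C6-O3 has covered 20% of the way to its product bond order. C9-S5 is further along than C6-O3 at the transition state. On average the two forming and breaking bonds stand at 50% of their change in bond order at the transition state. The blind forecast that the transition state would be central holds: the transition state is central.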